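A: On the left of `CO[B:9](OC)[C@H:3]1[CH:6]=[CH:4][CH:8]=[C:1]1F>>CO[B:9](OC)[C@@H:6]1[CH:3]=[C:1](F)[CH:8]=[CH:4]1`, a five-membered carbon ring carries the dimethoxyboryl group on C3, the one ring atom with four single bonds. B9 is the boron, and its three neighbours are the two methoxy oxygens and C3.

B: Now the ring atoms next to C3.

A: They are C6 and C1. C6 bears a hydrogen and is double-bonded to C4. C1 bears the fluorine and is double-bonded to C8. C4-C8 is drawn single.

B: Read the right side the same way.

A: There the boryl group stands on C6, and C6 is the ring atom with four single bonds. C3 bears a hydrogen and is double-bonded to C1, which still holds the fluorine. C8 is double-bonded to C4.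

B: Then name the bonds that change.

A: B9-C6 forms and B9-C3 breaks. C3-C1 rises to a double bond, and so does C4-C8. C6-C4 drops to a single bond, and so does C8-C1.

A: As drawn, from left to right, this step is a [1,5]-sigmatropic shift of a boryl group around a cyclopentadiene ring.

B: Fix the terms for the numbers, then take B9 and its two ring carbons, C6 and C3.

A: The level is B3LYP-D3(BJ)/def2-SVP in the gas phase and the energies are given in electronic energy, unless something else is named; a barrier is counted from the minimum at the reactant end of the path. Bond orders are Wiberg bond orders in the IAO basis. The atoms to watch along the path are B9, C6 and C3. 3% into the stretch of the path in which the bonds change, the electronic energy at B3LYP-D3(BJ)/def2-SVP in the gas phase stands at 2.7 kcal/mol above the minimum at the reactant end of the path; B9-C6 is 2.28 Å long (bond order 0.10), B9-C3 is 1.61 Å long (0.84).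

B: Where does the transition state lie?

A: The transition state comes at 45% of the stretch of the path in which the bonds change.

B: How far have B9-C6 and B9-C3 changed at that point?

A: The two forming and breaking bonds have made 50% of their change in bond order at the transition state, on average: by that measure (under 40% early, over 60% late) it is central; where it lies on the way, in per cent of the stretch, is another measure.

B: How high is the barrier?

A: The step carries a barrier of 14.1 kcal/mol in electronic energy above the minimum at the reactant end of the path at B3LYP-D3(BJ)/def2-SVP in the gas phase. Beside it stands a barrier of 14.6 kcal/mol in electronic energy above the minimum at the reactant end of the path at ωB97M-V/def2-TZVP//B3LYP-D3(BJ)/def2-SVP in the gas phase. The path has a single stage.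

B: Now B9 again, with C6 and C3, on the product side of the transition state.

A: 49% into the stretch of the path in which the bonds change, the electronic energy at B3LYP-D3(BJ)/def2-SVP in the gas phase stands at 13.6 kcal/mol above the minimum at the reactant end of the path; B9-C6 is 1.74 Å long (bond order 0.59), B9-C3 is 1.85 Å long (0.41). At 49% of that stretch the path is not yet at its end: the energy there lies 13.4 kcal/mol above the minimum at the product end of the path. The calculation gives a 0.2 kcal/mol reaction energy in electronic energy between the minima at the two ends of the path at B3LYP-D3(BJ)/def2-SVP in the gas phase.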